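`C[N+:5](C)([C@@H:2](c1ccccc1Cl)[CH:8]=[CH2:3])[O-:4]`

Both reactants share one reacting core. A nitrogen, N5, carries two methyl groups and the oxide oxygen O4, and it is bonded to C2; C2 in turn bears the vinyl unit of C8 and C3 and one further group. That further group is what differs: in `[CH2:3]=[CH:8][C@H:2](c1ccccc1Cl)[N+:5](C)(C)[O-:4]` it is 2-chlorophenyl, and in `[CH2:3]=[CH:8][C@@H:2](C(OC)OC)[N+:5](C)(C)[O-:4]` it is dimethoxymethyl. The change sits directly on C2, the carbon that gives up its bond to nitrogen. Drawn for the 2-chlorophenyl member, the step is `C[N+:5](C)([C@@H:2](c1ccccc1Cl)[CH:8]=[CH2:3])[O-:4]>>C[N:5](C)[O:4][CH2:3]/[CH:8]=[CH:2]\c1ccccc1Cl`; the dimethoxymethyl member runs through the same labelled atoms. In both, C3-O4 forms and C2-N5 breaks. C8-C2 rises to a double bond, and C3-C8 drops to a single bond.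

From the structures one would expect the aryl ring at C2 to delocalize developing charge there and to begin conjugating with the forming double bond. Both effects should lower the barrier of that member. The forecaster reasoned that the dimethoxymethyl group would offer no pi system for either task. It reasoned that the two oxygens of that group should work against charge build-up at C2 as the nitrogen leaves. Those oxygens might also make weak contacts with the positively charged nitrogen, and that should hold the reactant down. The forecaster expected the 2-chlorophenyl member to have the lower barrier, and it guessed a figure for the gap.

For the energies, here the level is ωB97M-V/def2-TZVP//B3LYP-D3(BJ)/def2-SVP in the gas phase, energies are told in electronic energy and a barrier is measured from the reactant at its lowest located minimum, save where something else is named. The blind forecast that the 2-chlorophenyl member would have the lower barrier holds: the barrier in electronic energy above the reactant at its lowest located minimum at ωB97M-V/def2-TZVP//B3LYP-D3(BJ)/def2-SVP in the gas phase for the dimethoxymethyl member, 26.9 kcal/mol, is higher than that for the 2-chlorophenyl member, 20.1 kcal/mol. Turning to the size of the gap, the blind forecast of 3.0 kcal/mol for the gap by which the 2-chlorophenyl member would lie below the other, both barriers taken in electronic energy above the reactant at its lowest located minimum at ωB97M-V/def2-TZVP//B3LYP-D3(BJ)/def2-SVP in the gas phase, came out 3.8 kcal/mol too small. From member to member, the barrier in electronic energy above the reactant at its lowest located minimum at ωB97M-V/def2-TZVP//B3LYP-D3(BJ)/def2-SVP in the gas phase of the 2-chlorophenyl member lies 6.8 kcal/mol below that of the dimethoxymethyl member. Alongside, the barrier in electronic energy above the reactant at its lowest located minimum at B3LYP-D3(BJ)/def2-SVP in the gas phase for the dimethoxymethyl member, 15.8 kcal/mol, is higher than that for the 2-chlorophenyl member, 10.2 kcal/mol.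

The bond changes at the two transition states come next; by bond order is meant the Wiberg bond order in the IAO basis, at B3LYP-D3(BJ)/def2-SVP. The varied group stands on C2, and the bond to ask about next is the one that C2 gives up to nitrogen. The share of its change in bond order that C2-N5 has made at the transition state of the dimethoxymethyl member, 62%, is larger than that at the transition state of the 2-chlorophenyl member, 45%. The other drawn change lies at the vinyl end, on C3, where the oxide oxygen O4 closes. The share of its change in bond order that C3-O4 has made at the transition state of the 2-chlorophenyl member, 8%, is smaller than that at the transition state of the dimethoxymethyl member, 26%. Within each member the two shares can be read against each other. C2-N5 is further along than C3-O4 at the transition state of the dimethoxymethyl member, and at the transition state of the 2-chlorophenyl member, C3-O4 is less advanced than C2-N5. Taking the two bonds jointly, the mean share of their change in bond order that the two forming and breaking bonds have made at the transition state of the dimethoxymethyl member, 44%, is larger than that at the transition state of the 2-chlorophenyl member, 27%. Placed along the path, the transition state of the dimethoxymethyl member is central, and the transition state of the 2-chlorophenyl member is early. How evenly do the two bonds change? The synchronicity at the transition state of the dimethoxymethyl member, 0.59, is larger than that at the transition state of the 2-chlorophenyl member, 0.32.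

Where does the step end? The reaction energy in electronic energy between the reactant and the product, each at its lowest located minimum at ωB97M-V/def2-TZVP//B3LYP-D3(BJ)/def2-SVP in the gas phase for the dimethoxymethyl member, -12.2 kcal/mol, and that for the 2-chlorophenyl member, -12.9 kcal/mol, are about the same.

Does the share of change made by C3-O4 at the transition state go along with the barrier in this pair?

In this pair the lower barrier in electronic energy above the reactant at its lowest located minimum at ωB97M-V/def2-TZVP//B3LYP-D3(BJ)/def2-SVP in the gas phase goes with the smaller share of its change in bond order that C3-O4 has made at the transition state.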